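`CC(=O)[CH:8]=[N+:2]=[N-:5].C/[N:9]=[CH:7]/CC(F)F`

The bonds to be made are C8-C7 and N5-N9, and both are read from the reaction as drawn, `CC(=O)[CH:8]=[N+:2]=[N-:5].C/[N:9]=[CH:7]/CC(F)F>>CC(=O)[C@H:8]1[N:2]=[N:5][N:9](C)[C@H:7]1CC(F)F`. As drawn, from left to right, this step is a 1,3-dipolar cycloaddition of a diazo compound to an imine. The diazo partner has a chain of three atoms, C8, N2 and N5, with a formal positive charge on N2 and a formal negative charge on N5. C8 is double-bonded to N2 and carries one hydrogen and an acetyl group, a carbonyl carbon bearing a methyl group. N2 is double-bonded to the terminal N5. The imine partner has a double bond between C7 and N9. N9 carries a methyl group; C7 carries one hydrogen and a methylene group, and that methylene is bonded to a carbon bearing two fluorines and one hydrogen. The two ends of the diazo chain meet the two ends of the imine double bond: C8 bonds to C7, and N5 bonds to N9. In the same step C8-N2 drops to a single bond and C7-N9 drops to a single bond. N2-N5 is drawn as a double bond on both sides of the arrow. At the saddle point the reacting atoms C8, N2, N5, N9 and C7 form a ring of five atoms, and the acetyl group's carbonyl there is s-cis to the reacting C8-N2 double bond. The product holds a new five-membered ring and carries no formal charges. C8 and C7 are drawn there as stereocentres, each bearing its hydrogen and its carbon substituent, and N9 is singly bonded to N5, C7 and its methyl group. Barriers from the separated molecules, in electronic energy, in the gas phase, on geometries optimised at B3LYP-D3(BJ)/def2-SVP. 26.0 kcal/mol at M06-2X/def2-TZVP, 23.9 kcal/mol at ωB97M-V/def2-TZVP: this step's barrier moves by -2.1 kcal/mol between the two. That move has a median of -1.7 kcal/mol in its class (46 steps computed alike) and runs from -2.4 kcal/mol to -0.9 kcal/mol in eight of ten: this step lies inside that span. Add the class's median to a barrier at M06-2X/def2-TZVP: in eight of ten or more of these steps the sum lay within 0.8 kcal/mol of the barrier at ωB97M-V/def2-TZVP; on a next step of the class allow for as much. This step's own sum, 24.3 kcal/mol, misses its barrier at ωB97M-V/def2-TZVP by 0.4 kcal/mol: within the allowance; with nothing added the two barriers lie 2.1 kcal/mol apart; this step is one of the 46 steps counted.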